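Six atoms carry the whole change in `OC/[CH:4]=[CH:1]\[CH2:5][O:2][CH:9]=[CH2:7]`: C4, C1, C5, O2, C9 and C7, which at the saddle point form a ring of six atoms in a chair shape. In the reactant these atoms make an open chain. C4 and C1 share a double bond, C1 is joined to the methylene carbon C5, C5 is joined to the ether oxygen O2, O2 is joined to C9, and C9 shares a double bond with the terminal methylene carbon C7. The hydroxymethyl group on C4 stands outside this chain and keeps all its bonds. The two ends of the chain are C7 and C4. C7-C4 forms, and O2-C5 breaks. The four bonds between them change their order: C9-O2 rises to a double bond and C5-C1 rises to a double bond, while C7-C9 drops to a single bond and C1-C4 drops to a single bond. The product `OC[C@H:4]([CH2:7][CH:9]=[O:2])[CH:1]=[CH2:5]` is therefore an aldehyde with a new vinyl group, and C4 has become a stereocentre that bears the hydroxymethyl group, the vinyl group and the chain to the aldehyde.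

What does this step cost, what does it release, and by how much does each number differ when other levels are applied to the same optimised structures? For all energies, the level is B3LYP-D3(BJ)/def2-SVP in the gas phase and the energies are given in electronic energy, unless something else is named; a barrier is counted from the reactant at its lowest located minimum.

As for the climb to the chair saddle point, keeping the structures of the saddle point and of the minima on both sides as B3LYP-D3(BJ)/def2-SVP gave them, the barrier in electronic energy above the reactant at its lowest located minimum in the gas phase is 29.0 kcal/mol at B3LYP-D3(BJ)/def2-SVP, 34.7 kcal/mol at M06-2X/def2-TZVP and 33.8 kcal/mol at ωB97M-V/def2-TZVP.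

The aldehyde side is then set against the ether side. The geometry's own level yields a reaction energy in electronic energy between the separate, relaxed molecules of the two sides at B3LYP-D3(BJ)/def2-SVP in the gas phase that comes to -18.0 kcal/mol. The next level in the series gives a reaction energy in electronic energy between the separate, relaxed molecules of the two sides at M06-2X/def2-TZVP//B3LYP-D3(BJ)/def2-SVP in the gas phase that comes to -15.4 kcal/mol. The third one gives a reaction energy in electronic energy between the separate, relaxed molecules of the two sides at ωB97M-V/def2-TZVP//B3LYP-D3(BJ)/def2-SVP in the gas phase that comes to -18.1 kcal/mol.

Now the differences in the barrier against the geometry's own level. In the calculation, going from B3LYP-D3(BJ)/def2-SVP to M06-2X/def2-TZVP//B3LYP-D3(BJ)/def2-SVP, in electronic energy in the gas phase, raises the barrier, counted from the reactant at its lowest located minimum, by 5.8 kcal/mol. Likewise, going from B3LYP-D3(BJ)/def2-SVP to ωB97M-V/def2-TZVP//B3LYP-D3(BJ)/def2-SVP, in electronic energy in the gas phase, raises the barrier, counted from the reactant at its lowest located minimum, by 4.9 kcal/mol.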